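Let us put the step on the board: `COC(OC)[C:7](/[CH:6]=[N:8]/C)=[C:9](\C)[CH3:3]>>COC(OC)/[C:7](=[CH:6]/[NH:8]C)[C:9](C)=[CH2:3]`.

The forecaster pictured a cycle straight away, with H3 leaving the methyl carbon C3 and arriving at N8 across the chain. It thought the two double bonds would shift over by one position along the way.

Let us trace that chain with the marker. C3 is bonded to C9, C9 is doubly bonded to C7, C7 carries the imine carbon C6, and C6 is doubly bonded to N8. C7 also bears the dimethoxymethyl group, and C9 bears a second methyl group. As drawn, H3-C3 breaks and H3-N8 forms. C9-C7 drops to a single bond and C3-C9 rises to a double bond; C6-N8 drops to a single bond and C7-C6 rises to a double bond.

The step drawn here, read from left to right, is a [1,5] sigmatropic shift of hydrogen from a methyl group, cis to the imine carbon and facing the lone pair of nitrogen, to the nitrogen of a 1-azadiene, giving a dienamine.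

Now we follow the road to a barrier. The forecaster reasoned that this step should demand a strongly bent geometry at H3. It expected a partly broken, nonpolar H3-C3 at the top of the climb, and it thought both features would go into the barrier. The forecaster argued that nitrogen should help somewhat at the receiving end, thanks to its lone pair and its higher electronegativity. It expected the growing enamine conjugation with the diene to be stabilizing. The forecaster judged the dimethoxymethyl group on C7 to be largely a spectator, and it thought the extra methyl group on C9 would add very little. The forecaster concluded with one figure for the barrier.

The forecaster judged the conjugated dienamine and the conjugated azadiene to be roughly equal in stability. It reasoned that the transition state should therefore stand near the middle of the path. The forecaster expected H3-C3 to be stretched at that point. It reasoned that H3-N8 should be the shorter of the two since its equilibrium length should be shorter.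

Now we turn to the calculation. The level is B3LYP-D3(BJ)/def2-SVP in the gas phase, the energies are given in free energy (harmonic, 1 atm) and a barrier is counted from the minimum at the reactant end of the path, unless something else is named. We ask how many stages the path has. The path has a single stage.

How high is the top? We take the other functionals on the same structures and keep one entry for the end of the column. The calculation offers a barrier of 25.0 kcal/mol above the minimum at the reactant end of the path, in free energy (harmonic, 1 atm) at M06-2X/6-311+G(d,p)//B3LYP-D3(BJ)/def2-SVP in the gas phase. Beside it goes a barrier of 25.2 kcal/mol above the minimum at the reactant end of the path, in free energy (harmonic, 1 atm) at M06-2X/def2-TZVP//B3LYP-D3(BJ)/def2-SVP in the gas phase. Then comes a barrier of 19.3 kcal/mol above the minimum at the reactant end of the path, in free energy (harmonic, 1 atm) at PBE0-D3(BJ)/def2-SVP//B3LYP-D3(BJ)/def2-SVP in the gas phase. The last entry in this column is a barrier of 21.2 kcal/mol above the minimum at the reactant end of the path, in free energy (harmonic, 1 atm) at B3LYP-D3(BJ)/def2-SVP in the gas phase. The blind forecast of 31.0 kcal/mol for the barrier in free energy (harmonic, 1 atm) above the minimum at the reactant end of the path at B3LYP-D3(BJ)/def2-SVP in the gas phase came out 9.8 kcal/mol too high.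

The surrounding medium is the next question on the board. At B3LYP-D3(BJ)/def2-SVP, in electronic energy, a conductor-like polarizable continuum model of acetonitrile in place of the gas phase raises the barrier, counted from the reactant at its lowest located minimum, by 1.6 kcal/mol. At B3LYP-D3(BJ)/def2-SVP, in electronic energy, a conductor-like polarizable continuum model of toluene in place of the gas phase moves the barrier, counted from the reactant at its lowest located minimum, by 0.8 kcal/mol: the two values count as about the same. For the step as a whole we write down a reaction energy of 1.4 kcal/mol between the minima at the two ends of the path, in free energy (harmonic, 1 atm) at B3LYP-D3(BJ)/def2-SVP in the gas phase.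

Now we look at the two bonds to the moving atom. On the methyl group we find H3-C3 measuring 1.10 Å at the reactant end of the path, and the breaking bond then shows H3-C3 measuring 1.39 Å at the transition state. The forecast of 1.38 Å for H3-C3 came out 0.01 Å too short, which counts as a hit. The dienamine has H3-N8 measuring 1.02 Å at the product end of the path, and the forming bond then shows H3-N8 measuring 1.33 Å at the transition state. The forecast of 1.30 Å for H3-N8 came out 0.03 Å too short, which counts as a hit.

The motion across the top deserves a line of its own, with a single imaginary frequency of 1775i cm-1. H3-N8 makes up 52% of the stretching of the two forming and breaking bonds in the imaginary mode, and H3-C3 makes up 48% of the stretching of the two forming and breaking bonds in the imaginary mode.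

How far have the bonds come? Charges are IAO charges and bond orders are Wiberg bond orders in the IAO basis. The two bonds to the moving atom stand at an H3-N8 bond order of 0.44 at the transition state and an H3-C3 bond order of 0.45. Along the chain we find a C3-C9 bond order of 1.33, a C7-C6 bond order of 1.31 and a C9-C7 bond order of 1.41. The imine end of the chain shows a C6-N8 bond order of 1.55. H3-N8 has made 49% of its change in bond order, and H3-C3 has made 53% of its change in bond order. The two forming and breaking bonds have made 51% of their change in bond order on average. H3-C3 and H3-N8 are about equally far along at the transition state. The blind forecast that the transition state would be central holds: the saddle point is central.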